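`C/[CH:7]=[CH:1]/[CH:3]=[CH2:2].O=C1OC(=O)[CH:4]=[CH:8]1`

Student: My paper quotes one barrier for this cycloaddition. How far does that number depend on the level at which it is evaluated?

Tutor: Start with the bonds, then come to the energies. Two new bonds have to be made: C2-C8 forms and C7-C4 forms. No bond breaks outright. In the diene `C/[CH:7]=[CH:1]/[CH:3]=[CH2:2]`, C2-C3 drops to a single bond and C1-C7 drops to a single bond, while C3-C1 rises to a double bond. In the anhydride `O=C1OC(=O)[CH:4]=[CH:8]1`, C8-C4 drops to a single bond. C7 carries the methyl group, and C2 is the methylene end of the diene. C4 and C8 each stand next to a carbonyl group of the anhydride ring. The result is `C[C@@H:7]1[CH:1]=[CH:3][CH2:2][C@@H:8]2C(=O)OC(=O)[C@H:4]12`, in which a new carbocycle shares the C8-C4 edge with the anhydride. At the saddle point the reacting atoms form a ring of six atoms, and its shape is endo.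

That saddle point and the minima on both sides were optimised at B3LYP-D3(BJ)/def2-SVP in the gas phase. Each of the three other levels is a single point on those structures. What does each of these levels do to the barrier, and how high does the barrier stand at each?

A convention comes before any energy: energies are given in electronic energy at B3LYP-D3(BJ)/def2-SVP in the gas phase, unless something else is named, and a barrier is counted from the separated molecules.

Now the shifts, one level after another. For the M06-2X level, in electronic energy in the gas phase, the change from B3LYP-D3(BJ)/def2-SVP to M06-2X/6-311+G(d,p)//B3LYP-D3(BJ)/def2-SVP raises the barrier, counted from the separated molecules, by 3.5 kcal/mol. Next comes the ωB97M-V level: in electronic energy in the gas phase, the change from B3LYP-D3(BJ)/def2-SVP to ωB97M-V/def2-TZVP//B3LYP-D3(BJ)/def2-SVP raises the barrier, counted from the separated molecules, by 7.0 kcal/mol. Then the ωB97X-D level: in electronic energy in the gas phase, the change from B3LYP-D3(BJ)/def2-SVP to ωB97X-D/def2-TZVP//B3LYP-D3(BJ)/def2-SVP raises the barrier, counted from the separated molecules, by 8.6 kcal/mol.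

With the shifts in hand, you can read the barriers themselves in the same order of levels. When your paper quotes a barrier for this step, look for the level named beside it, and keep in mind that with the saddle point and the minima on both sides kept as optimised at B3LYP-D3(BJ)/def2-SVP, the barrier in electronic energy above the separated molecules in the gas phase comes to 4.1 kcal/mol at B3LYP-D3(BJ)/def2-SVP, 7.6 kcal/mol at M06-2X/6-311+G(d,p), 11.1 kcal/mol at ωB97M-V/def2-TZVP and 12.7 kcal/mol at ωB97X-D/def2-TZVP.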